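Which groups sit on the atoms that react, and what can be trusted before any energy is known? The drawing comes first: `C[C:1]1=[CH:9][C@H:6](C)[C:5](=[O:4])[CH2:3]1>>C[C:1](/[CH:9]=[CH:6]\C)=[CH2:3].[C-:5]#[O+:4]`. The ring has five members: C1, C9, C6, C5 and C3. C1 carries a methyl group and is joined by a double bond to C9, which carries one hydrogen. C6 carries the second methyl group and one hydrogen, and it stands next to the carbonyl carbon C5. On the other side of C5 lies C3, a methylene with no substituent. C5 therefore has C6 and C3 as its two ring neighbours, and O4 as its oxygen.

As drawn, from left to right, this step is a cheletropic loss of carbon monoxide from a cyclic ketone to a diene.

What must change to get from one side of the drawing to the other? C6-C5 and C3-C5 break, and C5 leaves with O4 as carbon monoxide, drawn with a negative carbon and a positive oxygen. C5-O4 goes from the double bond of the ketone to the triple bond of that small molecule. Among the four carbons left behind, C6-C9 rises to a double bond, C1-C3 rises to a double bond, and C9-C1 drops to a single bond. That leaves the diene `C=C(C)/C=C\C`.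

What should one expect from these structures alone? The forecaster pictured one pericyclic event with a single transition state and no intermediate, so the path should run in one stage. Within that event the two breaking bonds would differ. The forecaster reasoned that C6 would take up developing radical or allylic character better than the bare methylene C3, so C6-C5 should lengthen ahead of C3-C5. The forecaster assumed a reaction energy about thermoneutral or slightly uphill, so the transition state should lie near the middle of the path. The forecaster reasoned that cleaving two carbon-carbon bonds at once would cost more than conjugation and the strong carbon-oxygen triple bond repay, and that the two methyl groups should lower the barrier slightly.

Each of those claims needs its own test, and each test needs terms that are fixed in advance. Any height needs a stated zero, and here barriers are counted from the minimum at the reactant end of the path; unless something else is named they are given in electronic energy, in the gas phase, at B3LYP-D3(BJ)/def2-SVP. Any talk of how far a bond has gone needs a measure too, and by bond order is meant the Wiberg bond order in the IAO basis.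

The atom to watch is C5, bound to the ring by two bonds: at 24% of the stretch of the path in which the bonds change the electronic energy at B3LYP-D3(BJ)/def2-SVP in the gas phase is 39.3 kcal/mol above the minimum at the reactant end of the path, with C6-C5 at 1.79 Å (bond order 0.78), C3-C5 at 1.88 Å (0.74).

How high is the summit of the path, and what does a second level give for it? The calculation gives a barrier of 57.5 kcal/mol in electronic energy above the minimum at the reactant end of the path at B3LYP-D3(BJ)/def2-SVP in the gas phase. Beside it stands a barrier of 60.6 kcal/mol in electronic energy above the minimum at the reactant end of the path at ωB97M-V/def2-TZVP//B3LYP-D3(BJ)/def2-SVP in the gas phase.

On the height of the barrier, the blind forecast of 47.0 kcal/mol for the barrier in electronic energy above the minimum at the reactant end of the path at B3LYP-D3(BJ)/def2-SVP in the gas phase was 10.5 kcal/mol too low.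

Where along the stretch does that summit stand? The transition state lies at 54% of the stretch of the path in which the bonds change. The blind forecast that the transition state would be central does not hold: judged by how far the bond changes have come, the transition state is late.

Does the path pause anywhere at an intermediate? As for the shape of the path, the forecast that the path would run in one stage holds: the path has a single stage.

What of the two ring bonds themselves? As drawn, their outer carbons differ by one methyl group. For the two ring bonds at C5, C6-C5 reaches half of its change at 49% of the stretch of the path in which the bonds change, and C3-C5 reaches half of its change at 46% of that stretch. Regarding their sequence, the blind forecast that C6-C5 would change before C3-C5 along the path stays open: the calculation does not settle it.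

How much of those two bonds remains at the last point of the stretch, and how much energy is still to come off there? At 98% of the stretch of the path in which the bonds change the electronic energy at B3LYP-D3(BJ)/def2-SVP in the gas phase is 41.5 kcal/mol above the minimum at the reactant end of the path, with C6-C5 at 2.61 Å (bond order 0.06), C3-C5 at 2.66 Å (0.06).

At 98% of that stretch the path is not yet at its end: the energy there lies 12.0 kcal/mol above the minimum at the product end of the path. The calculation puts the step at a 29.5 kcal/mol reaction energy in electronic energy between the minima at the two ends of the path at B3LYP-D3(BJ)/def2-SVP in the gas phase. At this level the step lies further uphill than the forecaster's guess of about thermoneutral or slightly uphill.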